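Start at the reactant end of the path, with every bond still as drawn on the left: `CCOC(=O)/[C:3]([CH:6]=[CH2:5])=[CH:9]/[CH:4]=[C:8]=O>>CCOC(=O)[C:3]1=[CH:6][CH2:5][C:8](=O)[CH:4]=[CH:9]1`.

As drawn, from left to right, this step is a six-electron ring closure of a dienylketene to a cyclohexa-2,4-dienone.

Walk along the chain of the reactant. C5 is a terminal methylene carbon, double-bonded to C6. C6 carries one hydrogen and is singly bonded to C3. C3 is double-bonded to C9, C9 is singly bonded to C4, and C4 is double-bonded to C8. C8 is the central carbon of the ketene and is double-bonded to its oxygen as well. So double and single bonds alternate all the way from C5 to C8, and these two carbons are the free ends of the chain.

Now the bookkeeping. C8-C5 is the new bond, and it closes the ring. It is the one bond that forms, and none breaks outright. The rest is a shift of the double bonds. C4-C9 rises to a double bond, and C3-C6 rises to a double bond. C8-C4 drops to a single bond, C9-C3 drops to a single bond, and C6-C5 drops to a single bond. No hydrogen moves: C5 has two hydrogens in both structures, and C6, C9 and C4 have one each.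

The product has a six-membered ring, made up of C3, C6, C5, C8, C4 and C9. C5 is now a ring methylene between C6 and C8, and C8 is a ring ketone carbon between C5 and C4.

What do the reacting atoms bear? C5 carries its two hydrogens and no other group. C8 carries the oxygen and no hydrogen, and its neighbour C4 carries one hydrogen. The one substituent on the chain is the ethyl ester group, and it stands on C3, an interior carbon, two bonds from C5 and three bonds from C8. In the product the ester group sits on the ring double bond C3-C6, on the ring carbon opposite C8.

That is the step as drawn: an open chain with C5 and C8 as its ends on one side, and a closed ring with the ketone at C8 and the ester group at C3 on the other.

At B3LYP-D3(BJ)/def2-SVP in the gas phase: electronic energies, counted from the minimum at the reactant end of the path; a bond's progress is the share made of its change in Wiberg bond order between the path's two ends. 5.5 kcal/mol is the barrier, -27.9 kcal/mol the reaction energy. The saddle point has C8-C5 at 2.22 Å (bond order 0.27). The 94 steps of its class, computed alike, have a median of 28% for how far the forming bond has come at the saddle point, and eight of ten lie between 25% and 29%; here it is 26%: this step lies at the lower edge of that span, within a point of its end. Up to a reaction energy of -28.2 kcal/mol, their median, these steps make up the more downhill half, with saddle points at a median of 27%; the other half at 28%: within a point of each other: in this class the two halves do not part; this step is of the less downhill half. Three classes, computed alike and ordered by their median reaction energies, each with that median and, behind it, the median of how far the bonds have come at its saddle points: a 1,3-dipolar cycloaddition of an azomethine ylide to an alkyne, 123 steps: -67.2 kcal/mol, 21%; this step's class, 94 steps: -28.2 kcal/mol, 28%; a retro-hetero-Diels-Alder loss of carbon dioxide from a 3,6-dihydro-2-pyranone to a diene, 409 steps: -0.4 kcal/mol, 53%. In this step's class the bonds have come within 3 points of the class's median in eight of ten or more of the steps: so much to allow for on a next step of the class.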